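`C/[CH:5]=[CH:6]/[CH2:4][SiH2:1]c1ccc([N+](=O)[O-])cc1>>C[C@H:5]([CH:6]=[CH2:4])[SiH2:1]c1ccc([N+](=O)[O-])cc1`

`C/[CH:5]=[CH:6]/[CH2:4][SiH2:1]c1cccc(F)c1>>C[C@@H:5]([CH:6]=[CH2:4])[SiH2:1]c1cccc(F)c1`

Read from left to right, both reactions drawn here are of one class: each is a 1,3-silyl shift of an allylsilane.

The 4-nitrophenyl member and the 3-fluorophenyl member share one reacting skeleton and one set of bond changes. Each reactant is a silane in which Si1 carries two hydrogens, an aryl ring and a four-carbon chain. That chain is attached through the methylene carbon C4, which is joined to C6; C6 is doubly bonded to C5, and C5 carries the terminal methyl group, with the double bond drawn trans. In both reactions Si1-C5 forms and Si1-C4 breaks, while C6-C5 drops to a single bond and C4-C6 rises to a double bond. The one group that is changed is the substituted aryl ring. It is bonded directly to Si1, the atom that gains one bond and loses another, and its own bond to Si1 is drawn alike on both sides. In the 4-nitrophenyl member a nitro group stands on the ring carbon opposite the one bonded to Si1; in the 3-fluorophenyl member a fluorine atom stands on a ring carbon separated from that one by a single ring carbon. In each product C5 bears Si1, the methyl group and a hydrogen, and C6 and C4 form a vinyl group on C5.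

Either member's barrier starts from the reactant at its lowest located minimum; one set of geometries, from the gas phase, serves both media; a gap is called only where it is larger than 1.0 kcal/mol; the numbers compared are electronic energies at B3LYP-D3(BJ)/def2-SVP. In the gas phase the barrier is 48.8 kcal/mol for the 4-nitrophenyl member and 51.6 kcal/mol for the 3-fluorophenyl member; the 4-nitrophenyl member's is the lower by 2.8 kcal/mol. In a conductor-like polarizable continuum model of toluene one finds a barrier of 48.5 kcal/mol for the 4-nitrophenyl member and of 51.2 kcal/mol for the 3-fluorophenyl member; the gap is 2.7 kcal/mol, and the lower barrier is the 4-nitrophenyl member's. The change from the gas phase to the conductor-like model of toluene moves the 4-nitrophenyl member's barrier by -0.3 kcal/mol and the 3-fluorophenyl member's by -0.4 kcal/mol; the gap, the 3-fluorophenyl member's barrier less the 4-nitrophenyl member's, goes from +2.8 kcal/mol to +2.7 kcal/mol: a move of 0.1 kcal/mol. Among 245 counted pairs that 186 reactions of the class form, by size, the median move is 0.6 kcal/mol for a barrier and 0.2 kcal/mol for a gap, and eight gaps of ten move by 0.5 kcal/mol or less; counted over the 158 pairs whose gap is called in the gas phase: the same order in the conductor-like model of toluene in 154, the other order in none, too close to call in 4; this pair is one of those counted. As for a further pair of this class, take the gap in the gas phase as the estimate of the gap in the conductor-like model of toluene, usually to within 0.5 kcal/mol; against a gap's 0.2 kcal/mol, a barrier's own median move is 0.6 kcal/mol: twice as much or more; the 0.5 kcal/mol comes from the spread of the gaps' moves and says nothing of the error of the continuum model. This pair's gap moves by 0.1 kcal/mol, within the allowance of 0.5 kcal/mol; the pair's order holds: the 4-nitrophenyl member has the lower barrier in the gas phase and in the conductor-like model of toluene.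

How often such an estimate holds was counted on some computed cases of the class; for further cases it may hold less often.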